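`[CH2:1]=[O+:5][O-:9].C[C:7]1=[CH:2]CCCC1=O`

C1-O5 drops to a single bond, C7-C2 drops to a single bond, and two new bonds form between the two starting molecules. One molecule, `[CH2:1]=[O+:5][O-:9]`, offers a chain of three atoms: the methylene carbon C1, the central oxygen O5, which carries the positive formal charge, and the terminal oxygen O9, which carries the negative one. The other, `C[C:7]1=[CH:2]CCCC1=O`, is a six-membered ring ketone. Its ring double bond runs between C7, which bears the methyl group and stands next to the ketone carbon, and C2, which bears one hydrogen. C1 and O9 are different atoms, and C7 and C2 carry different groups. The chain has two orientations across the double bond. In paths 1 and 2, C1-C7 and O9-C2 form, and the product is `C[C@:7]12[CH2:1][O:5][O:9][C@H:2]1CCCC2=O`. In paths 3 and 4, C1-C2 and O9-C7 form, and the product is `C[C@]12OOC[C@H]1CCCC2=O`. Within each pair the bonds are the same and the name differs: path 1 has an endo transition state and path 2 an exo one, path 3 an endo one and path 4 an exo one.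

Several questions stand open. How far have the new bonds come at each transition state? Do the two new bonds of a path move evenly? How high is each barrier, and does the orientation or the endo and exo shape separate the paths?

Progress along a forming bond can be read from its bond order: bond orders are Wiberg bond orders in the IAO basis, at B3LYP-D3(BJ)/def2-SVP. Take the endo route that joins C1 to C7. C1-C7 stands at 19% of its change in bond order at the transition state of path 1, and O9-C2 stands at 20% of its change in bond order. Its exo counterpart makes the same bonds. C1-C7 stands at 17% of its change in bond order at the transition state of path 2, and O9-C2 stands at 17% of its change in bond order. The other orientation puts C1 on C2 and O9 on C7. Through the endo shape, C1-C2 stands at 21% of its change in bond order at the transition state of path 3, and O9-C7 stands at 12% of its change in bond order. Through the exo shape, C1-C2 stands at 22% of its change in bond order at the transition state of path 4, and O9-C7 stands at 14% of its change in bond order. For each path one figure can stand for both new bonds. The two forming bonds have made 19% of their change in bond order on average at the transition state of path 1, and the two forming bonds have made 17% of their change in bond order on average at the transition state of path 2. The two forming bonds have made 16% of their change in bond order on average at the transition state of path 3, and the two forming bonds have made 18% of their change in bond order on average at the transition state of path 4. Where on the reaction path do these structures stand? The transition state is early in all four paths.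

The height of each barrier is the next question. Unless something else is named, an energy here is an electronic energy at ωB97M-V/def2-TZVP on geometries from B3LYP-D3(BJ)/def2-SVP in the gas phase, and a barrier is counted from the separated molecules. All four paths start from the same pair of molecules, and their barriers can be set in one row. In rising order of the barrier in electronic energy above the separated molecules at ωB97M-V/def2-TZVP//B3LYP-D3(BJ)/def2-SVP in the gas phase: path 1, -4.4 kcal/mol, and path 2, -4.2 kcal/mol, and path 3, -3.9 kcal/mol, about the same; path 4, -1.8 kcal/mol. The two routes to `C[C@]12COO[C@H]1CCCC2=O` call for a direct comparison: the barrier in electronic energy above the separated molecules at ωB97M-V/def2-TZVP//B3LYP-D3(BJ)/def2-SVP in the gas phase of path 1 and that of path 2 lie 0.2 kcal/mol apart, which counts as about the same. On the choice between those two, path 1 and path 2 lie too close to name a winner. Path 3 goes beside path 1 next: the barrier in electronic energy above the separated molecules at ωB97M-V/def2-TZVP//B3LYP-D3(BJ)/def2-SVP in the gas phase of path 1 and that of path 3 lie 0.5 kcal/mol apart, which counts as about the same. Path 4 goes beside the same reference: the barrier in electronic energy above the separated molecules at ωB97M-V/def2-TZVP//B3LYP-D3(BJ)/def2-SVP in the gas phase of path 4 lies 2.6 kcal/mol above that of path 1. Across the four paths the calculation shows a range of 2.6 kcal/mol between the lowest and the highest value of the barrier in electronic energy above the separated molecules at ωB97M-V/def2-TZVP//B3LYP-D3(BJ)/def2-SVP in the gas phase in the series.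

What then sets the transition states apart? One measure is how evenly the two new bonds of a path have come at the saddle point, the synchronicity. In rising order of the synchronicity at the transition state: path 3, 0.71; path 4, 0.78; path 1, 0.96, and path 2, 0.99, about the same. For the two routes that form C1-C7 and O9-C2, the bonds can be compared directly. At the transition state of path 2, C1-C7 and O9-C2 are about equally far along, and O9-C2 and C1-C7 are about equally far along at the transition state of path 1.

The paths then run on to their products. The endo route to `C[C@]12COO[C@H]1CCCC2=O` comes to a reaction energy on path 1 of -66.4 kcal/mol in electronic energy between the separate, relaxed molecules of the two sides at ωB97M-V/def2-TZVP//B3LYP-D3(BJ)/def2-SVP in the gas phase. The exo route to that product comes to a reaction energy on path 2 of -66.5 kcal/mol in electronic energy between the separate, relaxed molecules of the two sides at ωB97M-V/def2-TZVP//B3LYP-D3(BJ)/def2-SVP in the gas phase. The endo route to `C[C@]12OOC[C@H]1CCCC2=O` comes to a reaction energy on path 3 of -64.2 kcal/mol in electronic energy between the separate, relaxed molecules of the two sides at ωB97M-V/def2-TZVP//B3LYP-D3(BJ)/def2-SVP in the gas phase. The exo route to that product comes to a reaction energy on path 4 of -65.2 kcal/mol in electronic energy between the separate, relaxed molecules of the two sides at ωB97M-V/def2-TZVP//B3LYP-D3(BJ)/def2-SVP in the gas phase.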